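What could the forecaster see, and what was hidden? It had the two reactants, `[H]/N=[CH:5]\[NH:3]O` and `N/[CH:9]=[CH:2]\N`, the product `[H]/N=[CH:5]\[CH:2](N)[CH:9](N)[NH:3]O`, and the list of bonds that change. It had no geometry and no energy.

The drawings alone say this. C5-C2 forms and N3-C9 forms, while N3-C5 breaks. The four labelled atoms C5, N3, C9 and C2 make up a ring of four at the saddle point, and a single molecule stands on the product side.

How did the reasoning go from there? The forecaster reasoned that a four-centre insertion of a carbon-carbon double bond into a carbon-nitrogen single bond should be a disfavoured arrangement. It therefore expected a high barrier. The forecaster thought that C5 would be the electrophilic carbon of its unit, and that the nitrogen lone pairs of the other reactant would make C2 nucleophilic. It expected this polarity to temper the cost. On the lengths, the forecaster expected the contact between C5 and C2 to be the tighter of the two new ones. It expected N3 to stand well away from C9, since N3 should still be held by C5. The forecaster judged that one advanced bond and one less advanced bond should place the transition state centrally between the two sides.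

What has to be known to test the geometry? The distances in the ring of four: the calculation gives lengths of 1.68 Å for C5-C2 and 2.13 Å for N3-C9 and 1.56 Å for N3-C5 at the transition state.

Distances alone leave open how much of each bond is there, and for that a definition is needed: by bond order is meant the Wiberg bond order in the IAO basis, by charge the IAO charge, at B3LYP-D3(BJ)/def2-SVP on the data set's geometries. With that in hand, the calculation gives a C5-C2 bond order of 0.74 at the transition state and an N3-C9 bond order of 0.32. For the bond that breaks it gives an N3-C5 bond order of 0.81. What share of its change does each stand at? For the carbon-carbon contact, C5-C2 stands at 74% of its change in bond order. For the two bonds at nitrogen, N3-C9 stands at 31% of its change in bond order, and N3-C5 stands at 30% of its change in bond order. How even is the whole? The calculation gives a synchronicity of 0.68 at the transition state, and on average the three forming and breaking bonds stand at 45% of their change in bond order at the transition state.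

Now the energies, and with them the question of what is counted and how: energies are given in electronic energy at B3LYP-D3/TZVP in the gas phase, unless something else is named, and a barrier is counted from the separate reactants, each as the data set optimised it on its own. The energies are the RGD1 data set's own, at B3LYP-D3/TZVP; the set assigned the saddle point to this reaction with a trained classifier and reports no path followed from it at a DFT level; bond orders and charges are ours, at B3LYP-D3(BJ)/def2-SVP on the data set's geometries. How high is the climb? The calculation gives a barrier of 47.3 kcal/mol in electronic energy at B3LYP-D3/TZVP in the gas phase (above the separate reactants, each as the data set optimised it on its own). What lies on the other side? It gives a reaction energy of -14.8 kcal/mol in electronic energy at B3LYP-D3/TZVP in the gas phase (between the molecules of the two sides, each as the data set optimised it on its own). For the way back it gives a reverse barrier of 62.1 kcal/mol in electronic energy at B3LYP-D3/TZVP in the gas phase (above the product as the data set optimised it on its own).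

That leaves the guesses, item by item. On the barrier: the blind forecast of 36.0 kcal/mol for the barrier in electronic energy at B3LYP-D3/TZVP in the gas phase (above the separate reactants, each as the data set optimised it on its own) came out 11.3 kcal/mol too low. On the carbon-carbon distance: the blind forecast of 2.05 Å for C5-C2 at the transition state came out 0.37 Å too long. On the nitrogen-carbon distance: the forecast of 2.45 Å for N3-C9 came out 0.32 Å too long. On where the saddle point stands between the two sides: the blind forecast that the transition state would be central holds: this is a central transition state.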